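`C/[N:8]=[C:6](C)/[C:9](O)=[CH:3]\C`

I start with the ring in which the bonds change: C3, C9, C6 and N8, four atoms that make up the ring of reacting atoms at the saddle point. The open chain is `C/[N:8]=[C:6](C)/[C:9](O)=[CH:3]\C`. I read along it. N8 carries a methyl group and is drawn with a double bond to C6. C6 carries a methyl group and is linked to C9. C9 bears the hydroxyl group and is drawn with a double bond to C3. C3 bears a hydrogen and a methyl group.

The product is `C[N:8]1[C:6](C)=[C:9](O)[CH:3]1C`. What has to happen? C3-N8 forms, and this is the one new bond. C9-C3 drops to a single bond. C9-C6 rises to a double bond. C6-N8 drops to a single bond. The two ends of the chain join, so a ring closes. I commit to that reading and move on.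

The saddle point and the minima on both sides were optimised at B3LYP-D3(BJ)/def2-SVP. The other levels are single points on those structures.

Now the questions. How high is the climb to this saddle point? What does each level say about it? How much does the energy of ring closure come to at each level?

I need a convention before any energy: energies are given in electronic energy at B3LYP-D3(BJ)/def2-SVP in the gas phase, unless something else is named, and a barrier is counted from the minimum at the reactant end of the path.

Barriers come before anything else. For the ring closure, keeping the structures of the saddle point and of the minima on both sides as B3LYP-D3(BJ)/def2-SVP gave them, the barrier in electronic energy above the minimum at the reactant end of the path in the gas phase is 46.4 kcal/mol at B3LYP-D3(BJ)/def2-SVP, 49.5 kcal/mol at M06-2X/def2-TZVP and 48.1 kcal/mol at ωB97M-V/def2-TZVP.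

Next the reaction energies, level by level. At the geometry's own level the calculation finds a reaction energy of 15.4 kcal/mol in electronic energy between the minima at the two ends of the path at B3LYP-D3(BJ)/def2-SVP in the gas phase. The next level yields a reaction energy of 14.2 kcal/mol in electronic energy between the minima at the two ends of the path at M06-2X/def2-TZVP//B3LYP-D3(BJ)/def2-SVP in the gas phase. The third level has a reaction energy of 13.7 kcal/mol in electronic energy between the minima at the two ends of the path at ωB97M-V/def2-TZVP//B3LYP-D3(BJ)/def2-SVP in the gas phase.

Now the shifts of the barrier against the geometry's own level, in the same order. For this saddle point, going from B3LYP-D3(BJ)/def2-SVP to M06-2X/def2-TZVP//B3LYP-D3(BJ)/def2-SVP, in electronic energy in the gas phase, raises the barrier, counted from the minimum at the reactant end of the path, by 3.1 kcal/mol. Likewise, going from B3LYP-D3(BJ)/def2-SVP to ωB97M-V/def2-TZVP//B3LYP-D3(BJ)/def2-SVP, in electronic energy in the gas phase, raises the barrier, counted from the minimum at the reactant end of the path, by 1.6 kcal/mol.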